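What could the forecaster see, and what was kept from it? It saw two drawn molecules, the product, and the list of bonds that change. It saw no energy, no length and no bond order. The whole reaction as drawn is `C=CC[N+:8](=[CH2:2])[O-:1].N#C[C:3](C#N)=[CH2:7]>>C=CC[N:8]1[CH2:2][C:3](C#N)(C#N)[CH2:7][O:1]1`. To have names for the two sides: partner A is `C=CC[N+:8](=[CH2:2])[O-:1]`, which bears O1, C2 and N8, and partner B is `[CH2:7]=[C:3](C#N)C#N`, which bears C3 and C7.

The drawings alone say this. In the product a ring of five atoms is closed, made of O1, N8, C2, C3 and C7. C2-C3 forms and O1-C7 forms. C3 bears both cyano groups, and C7 is a plain methylene end. C2 is likewise a methylene end, and N8 bears the allyl group. O1 has the formal negative charge and N8 the formal positive one.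

From there the forecaster reasoned toward the look of the transition state. It reasoned that the filled orbital of the nitrogen-oxygen partner and the empty orbital of the dicyano alkene would govern the encounter. The forecaster thought that C7 would be the electrophilic site, and that O1 would carry the main share of the filled orbital. The contact between O1 and C7 was therefore expected to be the more advanced one, with a fairly short distance at the saddle point. The forecaster argued that C3 would have a small coefficient, so that C2-C3 should stay long. For the height, the forecaster judged that so activated an alkene and an unsubstituted C2 should give a low but positive barrier. The forecaster also assumed that charge transfer would stabilise the transition state. The saddle point was expected to be reactant-like, so its position was guessed to be early.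

What has to be known to test this? The geometry of the saddle point comes to hand soonest. How long is the carbon-carbon contact there? The optimised structure has a C2-C3 distance of 2.46 Å at the transition state, and the forecast of 2.55 Å for C2-C3 was 0.09 Å too long, which counts as a hit. And the oxygen-carbon contact? In the same structure one finds an O1-C7 distance of 1.71 Å. On that distance, the forecast of 2.02 Å for O1-C7 was 0.31 Å too long. For scale, the ring once closed has a C2-C3 distance of 1.59 Å at the product end of the path and an O1-C7 distance of 1.43 Å.

A length alone does not tell how much of a bond is there, and a sceptic asks for a second measure. A word on definitions is needed here: charges are IAO charges and bond orders are Wiberg bond orders in the IAO basis, at B3LYP-D3(BJ)/def2-SVP. By that measure, the bond order of O1-C7 at the transition state, 0.62, is larger than that of C2-C3, 0.22. How far along their own way are the two bonds? O1-C7 has covered 59% of the way to its product bond order at the transition state, whereas C2-C3 has covered 23% of the way to its product bond order. The bonds inside the two molecules have answered as well: the saddle point shows C2-N8 with a bond order of 1.53 and C3-C7 with a bond order of 1.24. How much charge has passed between the molecules? In the calculation, partner A has given up 0.28 e of charge at the transition state. The orbital energies can be asked about the direction, and there the gap from the HOMO of partner B to the LUMO of partner A at B3LYP-D3(BJ)/def2-SVP, 8.0 eV, is larger than the gap from the HOMO of partner A to the LUMO of partner B at B3LYP-D3(BJ)/def2-SVP, 3.1 eV.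

Where on the path, then, does the saddle point stand? On average the two forming bonds stand at 41% of their change in bond order at the transition state. As to its position, the blind forecast that the transition state would be early does not hold: this is a central transition state.

The energy remains, and before any value is quoted one must know what kind of value it is. The convention is this: unless something else is named, an energy here is an electronic energy at PBE0-D3(BJ)/def2-TZVP on geometries from B3LYP-D3(BJ)/def2-SVP in the gas phase, and a barrier is counted from the separated molecules. What lies at the end of the path? The ring closure comes with a -31.0 kcal/mol reaction energy in electronic energy between the separate, relaxed molecules of the two sides at PBE0-D3(BJ)/def2-TZVP//B3LYP-D3(BJ)/def2-SVP in the gas phase. Does a surrounding medium touch the height? According to the computed shift, going from the gas phase to a conductor-like polarizable continuum model of acetonitrile at B3LYP-D3(BJ)/def2-SVP, in electronic energy, raises the barrier, counted from the separated molecules, by 1.8 kcal/mol. How much hangs on the method chosen? One other functional on the same geometries leads to a barrier in electronic energy above the separated molecules at ωB97M-V/def2-TZVP//B3LYP-D3(BJ)/def2-SVP in the gas phase that comes to -3.1 kcal/mol. And how high is the saddle point by the text's own convention? The same geometries yield a barrier in electronic energy above the separated molecules at PBE0-D3(BJ)/def2-TZVP//B3LYP-D3(BJ)/def2-SVP in the gas phase that comes to -5.0 kcal/mol. The blind forecast of 8.0 kcal/mol for the barrier in electronic energy above the separated molecules at PBE0-D3(BJ)/def2-TZVP//B3LYP-D3(BJ)/def2-SVP in the gas phase was 13.0 kcal/mol too high.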